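Reacting atoms in the alkyne `[CH:5]#[C:6]C(C)(C)CC#N`: C5 is the terminal carbon and carries one hydrogen, while C6 is bonded to a carbon bearing two methyl groups and a cyanomethyl arm. Reacting atoms in the sulfenic acid `C[S:2][OH:3]`: S2 carries a methyl group and O3, and O3 carries H3. The whole step, labels on: `CC(C)(CC#N)[C:6]#[CH:5].C[S:2][OH:3]>>CC(C)(CC#N)[C:6](=[CH2:5])[S@:2](C)=[O:3]`. As drawn, from left to right, this step is a syn addition of a sulfenic acid to an alkyne over five centres, giving the vinyl sulfoxide.

Product side: one molecule, `[CH2:5]=[C:6]([S@:2](C)=[O:3])C(C)(C)CC#N`. H3 passes from O3 to C5: the O3-H3 bond breaks and the C5-H3 bond forms. C6-S2 is the other new bond, at the inner alkyne carbon. C5 is now a methylene end with two hydrogens, the former H3 and the one it carried in the alkyne. C6 has three partners: C5, S2 and the carbon with the two methyl groups. C5-C6 is a triple bond in the alkyne and a double bond in the product. S2 has three partners as well: its methyl group, C6 and O3. The sulfur-oxygen bond is drawn single in the acid and double in the sulfoxide, and O3 has no hydrogen left. The product is drawn with one defined configuration at S2.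

Both levels are run on one set of geometries, from B3LYP-D3(BJ)/def2-SVP; the energies are electronic, in the gas phase; by reaction energy is meant the difference between the separate, relaxed molecules of the two sides. The reaction energy of this step is -14.7 kcal/mol at B3LYP/def2-SVP, -24.4 kcal/mol at B3LYP-D3(BJ)/def2-SVP; that is a shift of -9.7 kcal/mol. Over 289 counted steps of this class, the same change of level shifts the reaction energy by -7.2 kcal/mol in the median, by -9.7 kcal/mol to -5.6 kcal/mol in eight of ten; this step, one of those counted, lies at the lower end of that span. For a further step of this class, take 7.2 kcal/mol off its reaction energy at B3LYP/def2-SVP to estimate the one at B3LYP-D3(BJ)/def2-SVP, with a margin of 2.5 kcal/mol, that span's farthest reach from its median; it is the shift's spread that the margin measures: how near either level comes to the true value is another matter. For this step the rule yields -14.7 kcal/mol less 7.2 kcal/mol, that is -21.9 kcal/mol; the calculation at B3LYP-D3(BJ)/def2-SVP has -24.4 kcal/mol, 2.5 kcal/mol away, inside the margin.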